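Which groups sit at the reacting atoms of `[BH3-:8][NH3+:1].CC(C)(C)OC[CH:9]=[O:7]>>[BH2:8][NH2:1].CC(C)(C)OC[CH2:9][OH:7]`? On the left stands `[BH3-:8][NH3+:1]`. Its boron, B8, carries three hydrogens, H8 among them, and a formal negative charge. Its nitrogen, N1, carries three hydrogens, H1 among them, and a formal positive charge. B8 and N1 are bonded to each other. Beside it stands `CC(C)(C)OC[CH:9]=[O:7]`, an aldehyde. Its carbon C9 carries one hydrogen, a double bond to O7 and a methylene group. That methylene group leads through an ether oxygen to a tert-butyl group.

The step drawn here, read from left to right, is a transfer of two hydrogens from an amine borane to a carbonyl group.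

Which atoms take part? Six atoms take part: B8, N1, H8, H1, C9 and O7. The other two hydrogens on B8 and the other two on N1 stay where they are. The methylene group, the ether oxygen and the tert-butyl group carry no label, and none of their bonds changes as drawn.

Which bonds change? Two bonds break in this step: B8-H8 and H1-N1. Two bonds form: H8-C9 and H1-O7. The hydrogen on boron passes to carbon, and the hydrogen on nitrogen passes to oxygen. C9-O7 drops to a single bond.

What is new in the products? `CC(C)(C)OC[CH2:9][OH:7]` is an alcohol: C9 now bears two hydrogens, and O7 bears a hydrogen. `[BH2:8][NH2:1]` has B8 and N1 still bonded to each other, each with two hydrogens and no formal charge.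

Counted from the complex of the two partners: electronic energies, gas phase, geometries from B3LYP-D3(BJ)/def2-SVP throughout. The two molecules first bind to a complex that lies 14.0 kcal/mol below them at B3LYP-D3(BJ)/def2-SVP; the saddle point lies above that complex and 2.9 kcal/mol below the separated molecules: hence the barriers here count from the complex. Keep basis-set superposition in mind: with a double-zeta basis, partners that sit close use each other's basis functions, so the complex and the saddle point both come out a few kcal/mol too low relative to the separated molecules.

11.1 kcal/mol at B3LYP-D3(BJ)/def2-SVP, 12.0 kcal/mol at B3LYP-D3(BJ)/def2-TZVP: this step's barrier moves by +0.9 kcal/mol between the two. Its class, 155 steps computed alike, has a median of +1.4 kcal/mol for that change, with eight of ten from +0.7 kcal/mol to +1.9 kcal/mol: this step lies inside that span. For a next step of this class computed alike: add the class's median to the barrier at B3LYP-D3(BJ)/def2-SVP and allow for 0.7 kcal/mol: in eight of ten or more of these steps the sum lay that near the barrier at B3LYP-D3(BJ)/def2-TZVP. For this step the sum is 12.5 kcal/mol and the barrier at B3LYP-D3(BJ)/def2-TZVP 12.0 kcal/mol: 0.5 kcal/mol apart, within the allowance; without the median added the miss is 0.9 kcal/mol; this step is itself among the 155 steps counted.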